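The two reactions as drawn are `N#CC[C@H:5]1[CH2:3][O:7][C:4]1=O>>N#CC[CH:5]=[CH2:3].O=[C:4]=[O:7]` for the cyanomethyl member and `O=[C:4]1[O:7][CH2:3][C@H:5]1OC(F)(F)F>>O=[C:4]=[O:7].FC(F)(F)O[CH:5]=[CH2:3]` for the trifluoromethoxy member.

The pair shown is made of two reactions of a single class: each time, from left to right as drawn, a loss of carbon dioxide from a beta-lactone ([2+2] cycloreversion to an alkene).

The single change between the two structures is the group on C5: a cyanomethyl group in the cyanomethyl member, a trifluoromethoxy group in the trifluoromethoxy member. The left-hand side of each reaction holds one molecule, a four-membered ring that carries a carbonyl group. Its ring atoms are C5, C3, O7 and C4, and C4 is the carbonyl carbon. The right-hand side holds two molecules: carbon dioxide, built from C4, O7 and the carbonyl oxygen, and an alkene, built from C5 and C3 with the changed group attached. In both members C5-C4 breaks and C3-O7 breaks, which opens the ring. C5-C3 rises to a double bond, and O7-C4 rises to a double bond. The changed group sits directly on C5, an atom whose bonds change, on both sides of each reaction. On the left-hand side C5 is a ring carbon, and on the right-hand side it is an alkene carbon. A methylene carbon joins the cyanomethyl group to C5, which places the cyano group one atom away from C5. An oxygen atom joins the trifluoromethoxy group to C5, which places its fluorinated carbon one atom away from C5.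

Reaction energies are ranked with their signs, the more negative being the lower, and not ranked at 1.0 kcal/mol or less apart; only the kind of energy changes; level and medium stay B3LYP-D3(BJ)/def2-SVP and the gas phase; reactants and products keep the structures optimised at B3LYP-D3(BJ)/def2-SVP, where their harmonic frequencies are computed as well; for both members the reaction energy is taken between the separate, relaxed molecules of the two sides, right-hand side less left-hand side; in the free energies the temperature is 298.15 K and each molecule is an ideal gas at 1 atm; one molecule ends as two in both reactions: translation and rotation are gained at the cost of vibration, a gain of entropy that the free energy counts and the electronic energy does not.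

In electronic energy the reaction energy of the cyanomethyl member is -11.9 kcal/mol and that of the trifluoromethoxy member -16.7 kcal/mol: the trifluoromethoxy member is lower in reaction energy by 4.8 kcal/mol.

In free energy, -25.6 kcal/mol is computed as the reaction energy of the cyanomethyl member, -30.8 kcal/mol as that of the trifluoromethoxy member; the two differ by 5.2 kcal/mol, with the trifluoromethoxy member the lower.

Subtracting the cyanomethyl member's reaction energy from the trifluoromethoxy member's gives the energy of a formal exchange: the trifluoromethoxy member's reaction forwards, the cyanomethyl member's backwards.

On going from electronic energy to free energy the reaction energy of the cyanomethyl member shifts by -13.7 kcal/mol, the one of the trifluoromethoxy member by -14.1 kcal/mol; that takes the difference from -4.8 kcal/mol to -5.2 kcal/mol: a change of 0.4 kcal/mol.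

For this class the count runs over 196 pairs, which draw on 106 reactions: the median sizes are 13.7 kcal/mol for the shift of a reaction energy and 0.4 kcal/mol for the change of a difference; in eight pairs out of ten the change stays at 0.7 kcal/mol or less; 140 pairs can be ranked in electronic energy, and in free energy the ranking is unchanged in 133, reversed in none and lost, as too close, in 7; this pair was itself counted for the class.

On a further pair from this class, take the difference in free energy to be its value in electronic energy: within 0.7 kcal/mol of that value eight times out of ten; of the 140 ranked pairs the ranking survives in 133; a difference changes by 0.4 kcal/mol in the median, a reaction energy on its own shifts by 13.7 kcal/mol: at least twice as much; the accuracy of the harmonic treatment is not what these counts test.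

For this pair the rule is off by 0.4 kcal/mol, a miss within the 0.7 kcal/mol that covers eight pairs in ten; the trifluoromethoxy member stays the lower member, in electronic energy and in free energy.

How often such an estimate holds was counted on some computed cases of the class; for further cases it may hold less often.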